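`C1C[C:6]([CH:9]=[CH2:7])=[CH:1]C1.c1coc([CH:5]=[S:4])n1>>c1coc([C@@H:5]2[C@H:1]3CCC[C:6]3=[CH:9][CH2:7][S:4]2)n1`

`C1C[C:6]([CH:9]=[CH2:7])=[CH:1]C1.COC[CH:5]=[S:4]>>COC[C@@H:5]1[C@H:1]2CCC[C:6]2=[CH:9][CH2:7][S:4]1`

As drawn, from left to right, either reaction is a hetero-Diels-Alder reaction of a diene with a thiocarbonyl compound.

The single change between the two structures is the group on C5. In the oxazol-2-yl member, C5 carries an oxazole ring, a five-membered ring of three carbons, one nitrogen and one oxygen, attached through the carbon that stands between the nitrogen and the oxygen. In the methoxymethyl member, C5 carries a methylene group that bears a methoxy group. The rest of the drawing is common to both reactions. The diene is a cyclopentene with a vinyl group on its ring carbon C6; its ring double bond joins C6 to C1, and the vinyl group consists of C9 and the terminal methylene C7. In the thiocarbonyl compound, C5 holds one hydrogen and is double-bonded to S4. Two bonds form, C1-C5 and C7-S4, and none breaks. C5-S4 drops to a single bond, C1-C6 drops to a single bond, C9-C7 drops to a single bond, and C6-C9 rises to a double bond. The varied group stands directly on C5, an atom that gains a bond. Each product contains a six-membered ring of S4, C5, C1, C6, C9 and C7, fused to the five-membered carbon ring at C1 and C6.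

Electronic energy and the gas phase apply to every barrier here; a gap is called only where it is larger than 1.0 kcal/mol; the two barriers have the same kind of zero: the separated molecules; no structure is optimised anew for either level: the geometries are those of B3LYP-D3(BJ)/def2-SVP.

The oxazol-2-yl member comes to a barrier of 4.1 kcal/mol at M06-2X/def2-TZVP, the methoxymethyl member to one of 7.4 kcal/mol, a gap of 3.3 kcal/mol with the oxazol-2-yl member as the lower.

For the oxazol-2-yl member the barrier at ωB97M-V/def2-TZVP is 4.5 kcal/mol, for the methoxymethyl member it is 8.1 kcal/mol: the two lie 3.6 kcal/mol apart, and the oxazol-2-yl member has the lower barrier.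

The change from M06-2X/def2-TZVP to ωB97M-V/def2-TZVP moves the oxazol-2-yl member's barrier by +0.4 kcal/mol and the methoxymethyl member's by +0.7 kcal/mol; the methoxymethyl member's barrier less the oxazol-2-yl member's makes a gap of +3.3 kcal/mol before the change and of +3.6 kcal/mol after, a move of 0.3 kcal/mol.

Over 99 counted pairs, made of 135 reactions of this class, a gap moves by 0.2 kcal/mol in the median where a barrier moves by 0.7 kcal/mol (sizes alone), and by 0.3 kcal/mol or less in eight pairs of ten; 68 of the pairs have a gap that is called at M06-2X/def2-TZVP: at ωB97M-V/def2-TZVP the order is kept in 63 of these, turned round in none and too close to call in 5; the class's count takes in this pair too.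

Should a further pair of this class come up, carry the gap over from M06-2X/def2-TZVP to ωB97M-V/def2-TZVP unchanged and allow 0.3 kcal/mol, which covers eight cases of ten; the barriers themselves move at least twice as far: 0.7 kcal/mol in the median against 0.2 kcal/mol; none of these numbers says how accurate either level is.

The gap of this pair moves by 0.3 kcal/mol, which lies within the 0.3 kcal/mol that covers eight cases of ten; the pair's order holds: the oxazol-2-yl member has the lower barrier at M06-2X/def2-TZVP and at ωB97M-V/def2-TZVP.

How often such an estimate holds was counted on some computed cases of the class; for further cases it may hold less often.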